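The ring of atoms in which the bonds change runs through five reacting atoms at the saddle point of `CC[N+:6](=[CH2:3])[O-:2].O=C(C(F)(F)F)[CH:7]=[CH2:1]>>CC[N:6]1[CH2:3][C@@H:7](C(=O)C(F)(F)F)[CH2:1][O:2]1`: C3, N6 and O2 of the one partner, C7 and C1 of the other. The step drawn here, read from left to right, is a 1,3-dipolar cycloaddition of a nitrone to an alkene.

The nitrone `CC[N+:6](=[CH2:3])[O-:2]` supplies a chain of three atoms. C3 is a methylene carbon, bearing two hydrogens and joined by a double bond to N6. N6 carries the formal positive charge and an ethyl group, the one substituent on the chain, and it is joined by a single bond to O2. O2 carries the formal negative charge and has no further neighbour. The alkene `O=C(C(F)(F)F)[CH:7]=[CH2:1]` supplies a unit of two atoms. C1 is its methylene end, with two hydrogens and no other group. C7 bears one hydrogen and a carbonyl group, and the carbon of that carbonyl group bears a trifluoromethyl group. The carbonyl carbon is therefore attached directly to a reacting atom, while the fluorines stand two carbons away from C7.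

Two bonds form, and they link the ends of the chain to the ends of the alkene. C3-C7 is a new bond between the methylene carbon of the nitrone and the alkene carbon that bears the carbonyl group. O2-C1 is a new bond between the oxygen of the nitrone and the methylene end of the alkene. C3-N6 drops to a single bond, and C7-C1 drops to a single bond. N6-O2 is drawn as a single bond on both sides of the arrow. In the product, N6 and O2 are drawn without formal charge.

The product `CC[N:6]1[CH2:3][C@@H:7](C(=O)C(F)(F)F)[CH2:1][O:2]1` is a saturated ring of five atoms, in the sequence O2, N6, C3, C7, C1, with nitrogen and oxygen directly bonded. N6 keeps the ethyl group. C3 and C1 are ring methylene carbons, C3 bonded to N6 and C1 bonded to O2. C7 keeps its hydrogen and its carbonyl group and is the one stereocentre, drawn with a single configuration; its four neighbours are C3, C1, the carbonyl carbon and the hydrogen. The carbonyl group and its trifluoromethyl group stand outside the ring. The transition state has the endo form, with the carbonyl group s-cis to the reacting C7-C1 double bond.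

Energies are electronic, at B3LYP-D3(BJ)/def2-SVP in the gas phase, counted from the complex of the two partners; how far a bond has come means the share made of its change in Wiberg bond order between the path's two ends. The step has a barrier of 6.8 kcal/mol and a reaction energy of -17.3 kcal/mol. The saddle point has C3-C7 at 2.45 Å (bond order 0.23) and O2-C1 at 1.75 Å (bond order 0.59). On the mean the two forming bonds have come 40% of their way at the saddle point; the 415 steps of its class computed alike show a median of 39%, eight of ten between 30% and 42%: this step lies inside that span. Halved at the median of their reaction energies, -20.9 kcal/mol, these steps show a median of 37% at the saddle points of the more downhill half and of 41% in the other half: in this class the bonds have come less far at the saddle points of the more downhill steps; this step is of the less downhill half. Taken class by class, 87 classes computed alike: the classes' saddle points lie at a median of 27% in the third with the most downhill median reaction energies (-107.9 kcal/mol to -31.5 kcal/mol), 39% in the middle third, 51% in the third at the uphill end (-9.5 kcal/mol to +39.7 kcal/mol); this step's class, at -20.9 kcal/mol, belongs to the middle third; for related steps textbooks know this direction, the more downhill the earlier the saddle point, as the Hammond postulate. Within 9 points of the median of this step's class: there lie eight of ten or more of its steps, and so much a next step of the class has to allow for; less far the more downhill that next step is.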